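Start at the reactant end of the path, with the anion `COC(=O)CCC(=O)[N-]Cl` and all its bonds as drawn. Read from the left, it has a methyl ester, then two methylene groups, then a carbonyl carbon that carries a nitrogen. That nitrogen holds a chlorine and the negative charge.

With the reacting atoms labelled, the whole change is `COC(=O)C[CH2:7][C:6](=[O:2])[N-:3][Cl:4]>>COC(=O)C[CH2:7][N:3]=[C:6]=[O:2].[Cl-:4]`.

As drawn, from left to right, this step is a Hofmann rearrangement of an N-haloamide anion to an isocyanate and a halide ion.

Now the labels. C6 is the carbonyl carbon, double-bonded to O2 and single-bonded to N3 and C7. C7 is the methylene carbon next to it, and the rest of the chain, with the ester group at its other end, is the same on both sides of the arrow. N3 carries Cl4. On the right of the arrow the connections are different: C7 sits on N3, and N3 sits on C6. Comparing the two sides, three bonds must be made or broken: C7-N3 forms, C7-C6 breaks and N3-Cl4 breaks. C6-N3 rises to a double bond. Cl4 leaves as a chloride ion with the negative charge, and the organic product is neutral. As bookkeeping, the chain trades a carbon-carbon bond for a carbon-nitrogen bond, and the nitrogen trades its chlorine for that chain. C6 stays in the molecule, as the central carbon of the isocyanate group, between N3 and O2.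

What a practical reader wants from the calculation is what this exchange costs in energy and how the three bonds share out the work.

The setting, unless another is named: electronic energy, B3LYP-D3(BJ)/ma-def2-SVP (with p functions on hydrogen), a conductor-like polarizable continuum model of water, with a barrier measured from the minimum at the reactant end of the path; the geometries were optimised in that medium too. By bond order is meant the Wiberg bond order in the IAO basis.

On the climb, keep an eye on C7, N3, Cl4 and C6. 24% of the way along the stretch of the path in which the bonds change, the electronic energy at B3LYP-D3(BJ)/ma-def2-SVP (with p functions on hydrogen) in a conductor-like polarizable continuum model of water lies 12.9 kcal/mol above the minimum at the reactant end of the path; C7-N3 measures 2.19 Å (bond order 0.12), C7-C6 measures 1.61 Å (0.79), N3-Cl4 measures 2.29 Å (0.59).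

Where does the transition state lie? The transition state comes at 40% of the stretch of the path in which the bonds change.

And how high is that pass? The climb comes out as a barrier of 16.6 kcal/mol in electronic energy above the minimum at the reactant end of the path at B3LYP-D3(BJ)/ma-def2-SVP (with p functions on hydrogen) in a conductor-like polarizable continuum model of water. Beside it stands a barrier of 23.1 kcal/mol in electronic energy above the minimum at the reactant end of the path at ωB97M-V/def2-TZVP//B3LYP-D3(BJ)/ma-def2-SVP (with p functions on hydrogen) in a conductor-like polarizable continuum model of water.

How far have the three bonds come at that point? At the transition state the three forming and breaking bonds stand, on average, at 46% of their change in bond order; under 40% counts as early and over 60% as late, so it is central; the per cent of the stretch measures something else, the place on the way.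

Do the bonds change together or one after the other? Along the path C7-N3 lags behind N3-Cl4, and along the path C7-C6 lags behind N3-Cl4. Along the path the bonds change in one stage.

Now back to the same atoms, C7, N3, Cl4 and C6, past the top of the barrier. 97% of the way along the stretch of the path in which the bonds change, the electronic energy at B3LYP-D3(BJ)/ma-def2-SVP (with p functions on hydrogen) in a conductor-like polarizable continuum model of water lies 22.3 kcal/mol below the minimum at the reactant end of the path; C7-N3 measures 1.52 Å (bond order 0.88), C7-C6 measures 2.14 Å (0.06), N3-Cl4 measures 3.09 Å (0.01).

The point at 97% of that stretch is not the path's end: its energy stands 22.1 kcal/mol above the minimum at the product end of the path. The calculation closes with a reaction energy that comes to -44.4 kcal/mol in electronic energy between the minima at the two ends of the path at B3LYP-D3(BJ)/ma-def2-SVP (with p functions on hydrogen) in a conductor-like polarizable continuum model of water. This step's reaction energy is better taken from ωB97M-V/def2-TZVP, which on the same geometries gives -37.0 kcal/mol.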